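Begin at the reactant end of the path, before any bond has started to change. The molecule there is `CCOC(=O)c1cn[c:8]([N:3]=[N+:9]=[N-:7])[n:4]c1`, and the path ends at `CCOC(=O)c1cn[c:8]2[n:3][n:9][n:7][n:4]2c1`. As drawn, from left to right, this step is an azide-tetrazole ring closure.

Take the left side slowly with me. What do you see in the reactant? You see a six-membered ring with four carbons and two nitrogens, a pyrimidine, carrying two groups. On C8 sits the azide group, a chain of three nitrogens: N3 is attached to C8, N9 stands in the middle with a formal positive charge, and N7 is the end atom with a formal negative charge. The second group is an ethyl ester, on the ring carbon opposite C8. What flanks C8? Two ring nitrogens flank it, and one of them is N4. N4 bears no group of its own. Its other ring neighbour is a carbon with a hydrogen, and that carbon stands next to the carbon bearing the ester group.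

Now the right side. What has become of the end of the chain? N7 is bonded to N4. The product has a five-membered ring, four nitrogens and one carbon, fused to the six-membered ring, and the formal charges are gone. Trace the new ring yourself: from C8 to N3, on to N9 and N7, then to N4 and back to C8. C8 and N4 are the atoms that the two rings share.

So which bonds change? N4-N7 forms, and that is the one new bond of the step. Nothing breaks as drawn. C8-N3, a single bond in the reactant, gains double-bond character. N9-N7, a double bond as drawn on the left, is a ring bond on the right, and N3-N9 drops from a double bond to a formally single ring bond. The ester group and its ethyl chain stand outside this list of changes, and so does the other nitrogen beside C8.

A bond's progress is the share made of its change in Wiberg bond order from end to end of the path; the energies, electronic, in the gas phase, at B3LYP-D3(BJ)/def2-SVP, count from the minimum at the reactant end of the path. 24.7 kcal/mol is the barrier, +6.7 kcal/mol the reaction energy. The saddle point has N4-N7 at 1.94 Å (bond order 0.47). The 382 steps of its class, computed alike, have a median of 36% for how far the forming bond has come at the saddle point, and eight of ten lie between 23% and 39%; here it is 39%: this step lies at the upper edge of that span, within a point of its end. These steps split at their median reaction energy, +0.9 kcal/mol: the half with the lower reaction energies has its saddle points at a median of 25%, the other half at 38%: in this class the bonds have come less far at the saddle points of the steps with the lower reaction energies; this step is of the half with the higher reaction energies. Taken class by class, 87 classes computed alike: the classes' saddle points lie at a median of 27% in the third with the most downhill median reaction energies (-107.9 kcal/mol to -31.5 kcal/mol), 39% in the middle third, 51% in the third at the uphill end (-9.5 kcal/mol to +39.7 kcal/mol); this step's class, at +0.9 kcal/mol, belongs to the last third; for related steps textbooks know this direction, the more downhill the earlier the saddle point, as the Hammond postulate. A next step of this step's class has 13 points to allow for around the class's median: eight of ten or more of its steps keep within that; less far the lower that next step's reaction energy. At the more reliable ωB97M-V/def2-TZVP the median reaction energy for this step's class would be about -5 kcal/mol in place of +0.9 kcal/mol, so over half of the steps counted for it are downhill, not uphill.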